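Take nothing on trust, and begin at the reactant end of the path, with the two partners as drawn: `Fc1ccc([C:7]#[N+:9][CH2-:5])cc1.C/[CH:3]=[CH:4]\OC(F)(F)F>>C[C@H:3]1[C:7](c2ccc(F)cc2)=[N:9][CH2:5][C@H:4]1OC(F)(F)F`. The step drawn here, read from left to right, is a 1,3-dipolar cycloaddition of a nitrile ylide to an alkene.

What does the drawing itself allow? In `[CH2-:5][N+:9]#[C:7]c1ccc(F)cc1`, C7 carries the fluorinated benzene ring, N9 bears the formal positive charge and C5, a methylene end, bears the formal negative charge. C7 and C5 are the two outer atoms of the three-atom unit, with N9 in the middle. In `C/[CH:3]=[CH:4]\OC(F)(F)F`, C3 carries the methyl group, C4 carries the trifluoromethoxy group, and the two are joined by a double bond. Now look at `C[C@H]1C(c2ccc(F)cc2)=NC[C@H]1OC(F)(F)F`. The ring drawn there has five members, one of them nitrogen.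

Read the labels with care: C7-C3 forms and C5-C4 forms, so the carbon with the methyl group ends up joined to the carbon with the benzene ring, and the carbon with the trifluoromethoxy group ends up joined to the methylene end. In the same step, C3-C4 drops to a single bond and C7-N9 drops from a triple to a double bond. All of this is drawing, though, and a sceptic wants distances and energies.

For those, the calculation has to speak. The level is B3LYP-D3(BJ)/def2-SVP in the gas phase, the energies are given in electronic energy and a barrier is counted from the complex of the two partners, unless something else is named, and the bond orders are of Wiberg's kind, in the IAO basis.

How far apart stand C7 and C3, and C5 and C4, at the near end of the stretch in which the bonds change? 1% into the stretch of the path in which the bonds change, the electronic energy at B3LYP-D3(BJ)/def2-SVP in the gas phase stands at 8.2 kcal/mol above the complex of the two partners; C7-C3 is 2.74 Å long (bond order 0.06), C5-C4 is 2.97 Å long (0.05).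

Where along that stretch does the top of the climb stand? The transition state lies at 42% of the stretch of the path in which the bonds change. How high is that saddle point? The climb comes out as a barrier of 13.0 kcal/mol in electronic energy above the complex of the two partners at B3LYP-D3(BJ)/def2-SVP in the gas phase. Beside it stands a barrier of 13.9 kcal/mol in electronic energy above the complex of the two partners at ωB97M-V/def2-TZVP//B3LYP-D3(BJ)/def2-SVP in the gas phase.

How far have C7-C3 and C5-C4 come at that saddle point? Judged by how far the bond changes have come at the transition state, 25% on average (under 40% early, over 60% late), the transition state is early; the per cent of the stretch says where it lies on the way, which is another measure. Along the path the bonds change in one stage.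

What do C7-C3 and C5-C4 look like on the far side of the saddle point? 75% into the stretch of the path in which the bonds change, the electronic energy at B3LYP-D3(BJ)/def2-SVP in the gas phase stands at 9.2 kcal/mol below the complex of the two partners; C7-C3 is 2.06 Å long (bond order 0.72), C5-C4 is 1.94 Å long (0.77). In the calculation, from the point at 75% of that stretch the energy has 54.1 kcal/mol yet to fall to the minimum at the product end of the path. The step as computed has a reaction energy of -63.3 kcal/mol in electronic energy between the minima at the two ends of the path at B3LYP-D3(BJ)/def2-SVP in the gas phase. B3LYP-D3(BJ)/def2-SVP puts this step's reaction energy too high: on the same geometries ωB97M-V/def2-TZVP gives -71.8 kcal/mol.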